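The forecaster thought at once of a ring-closing addition, in which the furan would offer its two carbons next to the ring oxygen and the nitroalkene would offer its double bond. Let us put the structures on the board before we go on with that reasoning: partner A is `N#C[c:6]1[cH:2][cH:5]o[cH:7]1`, which bears C2, C5, C6 and C7, and partner B is `[CH2:9]=[C:1](C)[N+](=O)[O-]`, which bears C1 and C9. As drawn, the cyano group stands on C6, and C1 bears both a methyl group and the nitro group, while C9 is a plain methylene end. In the product `C[C@@:1]1([N+](=O)[O-])[CH2:9][C@H:7]2O[C@@H:5]1[CH:2]=[C:6]2C#N` C5-C1 is a new bond and C7-C9 is a new bond too, and the ring oxygen has become a bridge.

Now the rest of the forecast. The forecaster reasoned that the nitro group would carry the accepting ability of the alkene, so that negative charge should build up on the carbon next to it. It reasoned that the link to the methylene end would therefore close while the other link would stay stretched. The forecaster argued that the carbon with the methyl and nitro groups would be harder to approach, and that its developing charge should let its bond wait. For the place of the saddle point the forecaster assumed a furan reluctant to give up its ring and a reaction that should release only some energy, so it expected a point midway along the path. For the barrier the forecaster thought that bringing two free molecules together would cost freedom of motion, and that the cyano group should make the furan a poorer donor.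

We turn to the optimised saddle point, where the reacting atoms form a ring of six atoms, endo. On the side of the substituted carbon we find a C5-C1 distance of 2.51 Å at the transition state. The forecast of 2.60 Å for C5-C1 was 0.09 Å too long, which counts as a hit. At the methylene end the same structure has a C7-C9 distance of 1.89 Å. For this second contact, the forecast of 2.05 Å for C7-C9 was 0.16 Å too long.

How far have the two bonds come by then? We need a convention here: the bond orders are of Wiberg's kind, in the IAO basis and the charges are IAO charges, at B3LYP-D3(BJ)/def2-SVP. On that scale C5-C1 has made 25% of its change in bond order at the transition state, and C7-C9 has made 59% of its change in bond order. In the calculation on average the two forming bonds stand at 42% of their change in bond order. As to where that places the saddle point, the blind forecast that the transition state would be central holds: the saddle point is central.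

What remains is the height of the climb. One more convention goes on the board: what follows is free energy (low modes after Grimme, 1 M) at ωB97M-V/def2-TZVP on geometries from B3LYP-D3(BJ)/def2-SVP in the gas phase wherever nothing else is named, with each barrier counted from the separated molecules. The two molecules face a 33.0 kcal/mol barrier in free energy (low modes after Grimme, 1 M) above the separated molecules at ωB97M-V/def2-TZVP//B3LYP-D3(BJ)/def2-SVP in the gas phase. Against that number, the blind forecast of 31.0 kcal/mol for the barrier in free energy (low modes after Grimme, 1 M) above the separated molecules at ωB97M-V/def2-TZVP//B3LYP-D3(BJ)/def2-SVP in the gas phase was 2.0 kcal/mol too low, which counts as a hit.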